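The bonds to make and break, by their atom labels, stand in this reaction: `C[N:5](O)[CH2:3][CH2:1][C:8](N)=O>>[CH2:1]=[CH2:3].C[N:5](O)[C:8](N)=O`. The steps of one class all share one pattern of changing bonds between the same elements; in this step a carbon-nitrogen bond forms, a carbon-carbon bond breaks, a carbon-nitrogen bond breaks and a carbon-carbon single bond becomes a double bond; the members are steps that start from one molecule, taken from two public data sets and computed anew. Of a structure only the changing bonds, and which of them have an atom in common, decide on membership; 10 non-hydrogen atoms is the largest member's size. N5-C8 has to form, C1-C8 and C3-N5 have to break, and C3-C1 rises to a double bond. The starting molecule `C[N:5](O)[CH2:3][CH2:1][C:8](N)=O` is a primary amide with a hydroxylamine nitrogen at the other end of its chain. C8 is the carbonyl carbon: it bears a doubly bonded oxygen and an amino group, and its third neighbour is C1. C1 and C3 are methylene carbons joined by a single bond, and C3 is tied to N5. N5 bears a methyl group and a hydroxyl group besides C3. N5 and C8 stand at the two ends of the chain C8, C1, C3, N5 and share no bond in the reactant. At the saddle point the reacting atoms C1, C3, N5 and C8 form a ring of four atoms. One molecule gives two. C1 and C3 end up in ethene `C=C`, each a methylene end of the new double bond. The other product `C[N:5](O)[C:8](N)=O` is a urea: the new N5-C8 bond sets the nitrogen with its methyl and hydroxyl groups on the carbonyl carbon, and C8 now bears two nitrogens and its oxygen. Counted from the minimum at the reactant end of the path: electronic energies, gas phase, geometries from B3LYP-D3(BJ)/def2-SVP throughout. This step's barrier is 70.9 kcal/mol at B3LYP/def2-SVP and 68.9 kcal/mol at B3LYP-D3(BJ)/def2-SVP: it moves by -2.0 kcal/mol. That move has a median of -0.5 kcal/mol in its class (419 steps computed alike) and runs from -1.5 kcal/mol to +0.1 kcal/mol in eight of ten: this step lies under the lower end of that span. A small median move, -0.5 kcal/mol: the allowance is what to mind; the barrier at B3LYP-D3(BJ)/def2-SVP of a next step computed alike is estimated by its barrier at B3LYP/def2-SVP with the class's median added, give or take 1.0 kcal/mol: in the class itself that held for eight of ten or more of the steps. Taken as it is, this step's barrier at B3LYP/def2-SVP misses the one at B3LYP-D3(BJ)/def2-SVP by 2.0 kcal/mol; with the median added it reads 70.4 kcal/mol and misses by 1.5 kcal/mol: outside the allowance. The 419 steps counted include this step.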